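I read the structures as drawn: `C[C:2](=[CH2:4])[C:7](F)=[CH2:3].FC(F)C[CH:6]=[O:9]>>C[C:2]1=[C:7](F)[CH2:3][C@H:6](CC(F)F)[O:9][CH2:4]1`. C2 carries a methyl group. C7 carries a fluorine. C3 and C4 are the two methylene ends of the diene, with only hydrogens on them. C6 is the aldehyde carbon and O9 is its oxygen. C6 also carries a chain: a methylene, then a carbon with two fluorines. Two bonds must form, C3-C6 and C4-O9. C6-O9 drops to a single bond. C3-C7 and C2-C4 each drop to a single bond as well. C7-C2 rises to a double bond. The product ring has six atoms, five carbons and one oxygen.

The step drawn here, read from left to right, is a hetero-Diels-Alder reaction of a diene with a heterodienophile.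

I want the height of this step. What do I mean by that? Which kind of energy do I quote, and does the number stay put when I change it? What happens when I keep the geometries and change the method?

I fix my convention now: unless something else is named, an energy here is an electronic energy at ωB97M-V/def2-TZVP on geometries from B3LYP-D3(BJ)/def2-SVP in the gas phase and a barrier is counted from the separated molecules. The calculation gives a barrier that comes to 23.6 kcal/mol in electronic energy above the separated molecules at ωB97M-V/def2-TZVP//B3LYP-D3(BJ)/def2-SVP in the gas phase.

Now I keep the saddle point and change the kind of energy, one term at a time. Zero-point energy is the vibrational energy that a molecule keeps even at absolute zero. With that term in, I arrive at a barrier that comes to 25.7 kcal/mol in electronic energy with zero-point energy above the separated molecules at ωB97M-V/def2-TZVP//B3LYP-D3(BJ)/def2-SVP in the gas phase. Enthalpy is next, and I write down a barrier that comes to 24.9 kcal/mol in enthalpy above the separated molecules at ωB97M-V/def2-TZVP//B3LYP-D3(BJ)/def2-SVP in the gas phase. Then free energy: I note a barrier that comes to 39.2 kcal/mol in free energy (harmonic, 1 atm) above the separated molecules at ωB97M-V/def2-TZVP//B3LYP-D3(BJ)/def2-SVP in the gas phase. I change the standard state and get a barrier that comes to 37.3 kcal/mol in free energy (harmonic, 1 M) above the separated molecules at ωB97M-V/def2-TZVP//B3LYP-D3(BJ)/def2-SVP in the gas phase. Now the low modes. I take a barrier that comes to 39.6 kcal/mol in free energy (low modes after Grimme, 1 atm) above the separated molecules at ωB97M-V/def2-TZVP//B3LYP-D3(BJ)/def2-SVP in the gas phase. One more change of standard state leaves me with a barrier that comes to 37.7 kcal/mol in free energy (low modes after Grimme, 1 M) above the separated molecules at ωB97M-V/def2-TZVP//B3LYP-D3(BJ)/def2-SVP in the gas phase.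

That settles the kinds of energy. I move to the methods and go back to bare electronic energy. With the saddle point and the minima on both sides kept as optimised at B3LYP-D3(BJ)/def2-SVP, the barrier in electronic energy above the separated molecules in the gas phase comes to 16.2 kcal/mol at B3LYP-D3(BJ)/def2-SVP, 15.2 kcal/mol at B3LYP-D3(BJ)/6-31G(d), 14.5 kcal/mol at PBE0-D3(BJ)/def2-SVP and 23.6 kcal/mol at ωB97M-V/def2-TZVP. I compare each with the level that made the geometries. Going from B3LYP-D3(BJ)/def2-SVP to B3LYP-D3(BJ)/6-31G(d)//B3LYP-D3(BJ)/def2-SVP, in electronic energy in the gas phase, moves the barrier, counted from the separated molecules, by 1.0 kcal/mol: the two values count as about the same. I do the same for the remaining hybrid method. Going from B3LYP-D3(BJ)/def2-SVP to PBE0-D3(BJ)/def2-SVP//B3LYP-D3(BJ)/def2-SVP, in electronic energy in the gas phase, lowers the barrier, counted from the separated molecules, by 1.7 kcal/mol.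

Where does the step lead? The step shows a -26.0 kcal/mol reaction energy in electronic energy between the minima at the two ends of the path at B3LYP-D3(BJ)/def2-SVP in the gas phase. It also shows a -27.3 kcal/mol reaction energy in electronic energy between the minima at the two ends of the path at ωB97M-V/def2-TZVP//B3LYP-D3(BJ)/def2-SVP in the gas phase.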